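`[H]/N=[C:5](/C)[CH2:9][CH:2](N)[NH2:6]`

Four atoms make up the ring in which the bonds of this step change: C2, C9, C5 and N6. The step is written as `[H]/N=[C:5](/C)[CH2:9][CH:2](N)[NH2:6]>>N[CH:2]=[CH2:9].[H]/N=[C:5](/C)[NH2:6]`. In the reactant these four atoms form an open chain running N6, C2, C9, C5. C2 carries N6, a second amino group and a hydrogen, and it is joined through the methylene carbon C9 to C5, which bears a methyl group and a doubly bonded nitrogen. The ring is closed by the one new bond, C5-N6, which joins the two ends of that chain. Of the remaining sides of the ring, C9-C5 and C2-N6 break, and C2-C9 rises to a double bond. One bond thus forms and two break, and the single molecule becomes two. One fragment keeps C2, C9 and the second amino group. The other holds C5 with its methyl group, its doubly bonded nitrogen and N6. Both fragments are drawn neutral, with no formal charge.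

The drawn structures settle which bonds are involved and leave the course of the change open. Where along the path does the transition state lie, and how high does it stand? Do the bonds change together or one after the other?

Two conventions apply to all that comes next. Unless something else is named, an energy here is an electronic energy at B3LYP-D3(BJ)/def2-SVP in the gas phase, and a barrier is counted from the minimum at the reactant end of the path. By bond order is meant the Wiberg bond order in the IAO basis, by charge the IAO charge.

The atoms to watch at the start of the stretch are N6 and C5, which stand apart in the open chain, along with the two bonds that must break. 1% into the stretch of the path in which the bonds change, the electronic energy at B3LYP-D3(BJ)/def2-SVP in the gas phase stands at 18.5 kcal/mol above the minimum at the reactant end of the path; C5-N6 is 2.19 Å long (bond order 0.10), C9-C5 is 1.54 Å long (0.97), C2-N6 is 1.50 Å long (0.95).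

The next place to look is the top of the climb, where all three of these bonds can be read off at once. The transition state lies at 49% of the stretch of the path in which the bonds change. 49% into the stretch of the path in which the bonds change, the electronic energy at B3LYP-D3(BJ)/def2-SVP in the gas phase stands at 63.8 kcal/mol above the minimum at the reactant end of the path; C5-N6 is 1.61 Å long (bond order 0.75), C9-C5 is 1.67 Å long (0.77), C2-N6 is 2.04 Å long (0.41). For the climb the calculation gives a barrier of 63.8 kcal/mol in electronic energy above the minimum at the reactant end of the path at B3LYP-D3(BJ)/def2-SVP in the gas phase, and beside it stands a barrier of 68.2 kcal/mol in electronic energy above the minimum at the reactant end of the path at ωB97M-V/def2-TZVP//B3LYP-D3(BJ)/def2-SVP in the gas phase. Judged by how far the bond changes have come, the transition state is central. How do the other two bonds stand against C9-C5 at this saddle point? C5-N6 is further along than C9-C5 at the transition state, and at the transition state, C2-N6 is further along than C9-C5.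

What remains to look at lies on the other side of the barrier: the new bond between C5 and N6, and the distances across the two bonds that break. 100% into the stretch of the path in which the bonds change, the electronic energy at B3LYP-D3(BJ)/def2-SVP in the gas phase stands at 27.1 kcal/mol above the minimum at the reactant end of the path; C5-N6 is 1.44 Å long (bond order 1.04), C9-C5 is 2.44 Å long (0.06), C2-N6 is 2.57 Å long (0.02). The point at 100% of that stretch is not the path's end: its energy stands 23.5 kcal/mol above the minimum at the product end of the path. The step as a whole comes out with a reaction energy in electronic energy between the minima at the two ends of the path at B3LYP-D3(BJ)/def2-SVP in the gas phase that comes to 3.6 kcal/mol.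

Do the bonds change together or one after the other? Along the path the bonds change in one stage. Within that course, along the path C5-N6 changes before C9-C5, and along the path C2-N6 changes before C9-C5. Bond by bond, C5-N6 reaches half of its change at 38% of the stretch of the path in which the bonds change, C2-N6 reaches half of its change at 44% of that stretch, and C9-C5 reaches half of its change at 67% of that stretch.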